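Reading the drawn structures, I start with what sits on the atoms in play: a short nitrogen-nitrogen link, with an isocyanate group on one end and, on the other, a carbon that carries an amino group and an imine group. The step as drawn is `[H]/N=[C:9](/N)[NH:2][N:1]=[C:4]=O>>[H]/N=[C:9](/N)[N:1]1[C:4](=O)[NH:2]1`. By its class are meant the steps of two public data sets, computed anew, that share its pattern of bonds formed, broken and changed in order between the same elements.

The reactant is one open chain with no ring anywhere. N1 is the isocyanate nitrogen. It is double-bonded to C4, it carries no hydrogen, and its other neighbour is N2. C4 has two neighbours, N1 and the oxygen, and a double bond to each. N2 sits in the middle of the chain, carries one hydrogen and is bonded to C9. C9 has three nitrogens on it: N2, the amino nitrogen and the imine nitrogen, and that last one has its hydrogen drawn explicitly.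

Two bonds form and one breaks in this step. N2-C9 breaks, and C9-N1 forms, which hands the carbon with its amino and imine groups across to the neighbouring nitrogen. N2-C4 forms as well, and N1-C4 drops to a single bond. The nitrogen-nitrogen bond stays in place, and so does the double bond from C4 to oxygen. No hydrogen changes its atom, and the amino and imine groups stay on C9. At the saddle point the reacting atoms form a ring of four atoms.

The product holds a new three-membered ring of N1, N2 and C4, with C4 as its carbonyl carbon, C9 on N1 and a hydrogen on N2.

Geometries from B3LYP-D3(BJ)/def2-SVP; on them electronic energies in the gas phase, barriers from the minimum at the reactant end of the path. 77.9 kcal/mol at B3LYP/def2-SVP, 77.7 kcal/mol at B3LYP-D3(BJ)/def2-SVP: this step's barrier moves by -0.2 kcal/mol between the two. For that change the class's median is -0.6 kcal/mol over 101 steps computed alike; eight of ten lie between -1.7 kcal/mol and +0.2 kcal/mol; this step lies inside that span. For a next step of this class computed alike: add the class's median to the barrier at B3LYP/def2-SVP and allow for 1.1 kcal/mol: in eight of ten or more of these steps the sum lay that near the barrier at B3LYP-D3(BJ)/def2-SVP. For this step too the sum came within the allowance: 77.3 kcal/mol, 0.4 kcal/mol from its barrier at B3LYP-D3(BJ)/def2-SVP; with nothing added the two barriers lie 0.2 kcal/mol apart; this step is itself among the 101 steps counted.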